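The bonds to be made and broken in `FC(F)(F)[C:9]#[N+:8][S-:1].C[CH:4]=[O:3]>>C[C@@H:4]1[S:1][N:8]=[C:9](C(F)(F)F)[O:3]1` are these: C9-O3 and S1-C4 are new on the product side, and no pair of atoms comes apart.

As drawn, from left to right, this step is a 1,3-dipolar cycloaddition of a nitrile sulfide to a carbonyl group.

What stands on the left? One partner is the nitrile sulfide `FC(F)(F)[C:9]#[N+:8][S-:1]`, an open chain of C9, N8 and S1. A trifluoromethyl group sits on C9, N8 carries a formal plus charge and S1 a formal minus charge. S1 is a terminal atom, with N8 as its one neighbour. The other partner is acetaldehyde, `C[CH:4]=[O:3]`, with O3 as the carbonyl oxygen and C4 as the carbonyl carbon, which bears a methyl group.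

What stands on the right? The product `C[C@H]1OC(C(F)(F)F)=NS1` is one uncharged molecule. It has one five-membered ring, built from one sulfur, one nitrogen, one oxygen and two carbons.

What becomes of the multiple bonds on the left? C9-N8 is drawn triple in the nitrile sulfide and double in the ring. O3-C4 drops to a single bond.

Is there a new stereocentre? C4 is drawn as one in the product, with one configuration given.

For both reaction energies the reactant side's energy is taken off the product side's: a difference between the separate, relaxed molecules of the two sides; throughout this class two molecules become one; energies, geometries and harmonic frequencies alike come from B3LYP-D3(BJ)/def2-SVP, gas phase.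

This step's reaction energy is -39.1 kcal/mol in electronic energy and -34.9 kcal/mol with zero-point energy: a correction of +4.2 kcal/mol.

Every vibration keeps some energy even at absolute zero, its zero-point energy; two molecules end as one, so free motion has turned into further vibrations, and the product side holds more zero-point energy.

Whatever the class, over 22,029 computed steps in which two molecules become one, the largest with 28 non-hydrogen atoms, the middle one of the corrections is +4.5 kcal/mol; four in five stay between +3.4 kcal/mol and +5.6 kcal/mol; for a step whose class is not counted, that gives: electronic reaction energy plus 4.5 kcal/mol, margin 1.1 kcal/mol. That count is mostly of cycloadditions, though, and a whole class of any kind can lie outside its margin.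

Counting this class alone, 63 steps give a median correction of +3.7 kcal/mol, four in five between +3.1 kcal/mol and +4.6 kcal/mol; this step lies inside that range.

On a further step of the class the estimate of the reaction energy with zero-point energy is its electronic reaction energy plus 3.7 kcal/mol, give or take 0.9 kcal/mol (how far that range reaches from its median); the margins told here describe the correction's spread, not the reaction energy's accuracy.

The coarser rule, worked on this step, gives -34.6 kcal/mol where the calculation has -34.9 kcal/mol: 0.3 kcal/mol apart, inside the coarser rule's margin of 1.1 kcal/mol.

The class's rule, worked likewise: -39.1 kcal/mol plus 3.7 kcal/mol gives -35.4 kcal/mol, 0.5 kcal/mol from the computed -34.9 kcal/mol, inside the class's margin of 0.9 kcal/mol; of the two the rule by the count of molecules lands nearer. B3LYP-D3(BJ)/def2-SVP puts this step's electronic reaction energy too high: on the same geometries ωB97M-V/def2-TZVP gives -48.4 kcal/mol.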